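`C[C:5](C)=[O+:3][O-:9].[OH2:8]>>C[C:5](C)([O:3][OH:9])[OH:8]`

`c1cc(C[C:5](Cc2ccoc2)=[O+:3][O-:9])co1.[OH2:8]>>c1cc(C[C:5](Cc2ccoc2)([O:3][OH:9])[OH:8])co1`

The two reactions shown share their class: either one, taken from left to right as drawn, is an addition of the O-H bond of a single water or alcohol molecule across a carbonyl oxide, computed in the gas phase.

The hydrogen member and the 3-furyl member differ by one change: a hydrogen atom on each of the two methyl groups of the hydrogen member is replaced by a 3-furyl group in the 3-furyl member. That group is a five-membered ring of four carbon atoms and one oxygen atom, attached through a ring carbon that has no bond to the ring oxygen. On the left-hand side of each reaction stand two molecules: a carbonyl oxide and one water molecule. In the carbonyl oxide, C5 is doubly bonded to O3, which bears a positive formal charge and is joined to O9, which bears a negative formal charge; O8 of the water carries H8. On the right-hand side of each reaction stands a single molecule, in which C5 carries both O8, a hydroxyl oxygen, and O3, and O9 at the end of the oxygen chain carries H8. Both formal charges are gone. In both members the C5-O8 bond forms, the O9-H8 bond forms, the O8-H8 bond breaks and C5-O3 drops to a single bond. The 3-furyl groups stand on none of the atoms C5, O3, O8, O9 and H8. On both sides of the 3-furyl member, each ring is bonded to a methylene carbon, and each methylene carbon is bonded to C5, so two bonds separate the attached ring carbon from C5.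

The four numbers rest on the structures optimised in the gas phase; lower means more negative or less positive, and a lower member is named only where the two differ by more than 1.0 kcal/mol; the reaction energies compared are electronic ones, from the single level B3LYP-D3(BJ)/def2-SVP; one definition serves both members: right-hand side less left-hand side, taken between the separate, relaxed molecules of the two sides. The hydrogen member has a reaction energy of -44.1 kcal/mol in the gas phase, the 3-furyl member one of -46.7 kcal/mol, so that the 3-furyl member lies 2.6 kcal/mol lower. In a conductor-like polarizable continuum model of acetonitrile the hydrogen member shows a reaction energy of -36.5 kcal/mol, the 3-furyl member one of -38.8 kcal/mol: a difference of 2.3 kcal/mol, and the 3-furyl member lies lower. The 3-furyl member's reaction energy less the hydrogen member's equals the energy of an exchange on paper, in which the 3-furyl member's reaction runs forwards and the hydrogen member's backwards. The hydrogen member's reaction energy shifts by +7.6 kcal/mol between the gas phase and the conductor-like model of acetonitrile; the 3-furyl member's shifts by +7.9 kcal/mol; with its sign, the difference is -2.6 kcal/mol before and -2.3 kcal/mol after the change, 0.3 kcal/mol apart. The count for this class covers 132 pairs built from 95 reactions: the median sizes are 6.8 kcal/mol for the shift of a reaction energy and 0.6 kcal/mol for the change of a difference; in eight pairs out of ten the change stays at 1.6 kcal/mol or less; a lower member is named in the gas phase in 87 pairs; in the conductor-like model of acetonitrile that member stays lower in 79, gives way in none, and the call is too close in 8; this pair was itself counted. On a further pair from this class, take the difference as it stands in the gas phase and use that value in the conductor-like model of acetonitrile: eight pairs out of ten stay within 1.6 kcal/mol; of the 87 ranked pairs the ranking survives in 79; single reaction energies are shifted at least twice as much, 6.8 kcal/mol against 0.6 kcal/mol in the median; the 1.6 kcal/mol reflects how the differences scatter, not how accurate the continuum model is. This pair: a change of 0.3 kcal/mol in the difference, within the 1.6 kcal/mol that covers eight pairs in ten; the 3-furyl member stays the lower member, in the gas phase and in the conductor-like model of acetonitrile.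

How often such an estimate holds was counted on some computed cases of the class; for further cases it may hold less often.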